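`Cl[C:8]1=[C:1](c2ccoc2)[O:7][C:2](=[O:9])[C:6]1=[O:3]`

Exam question: for the step drawn below, what barrier and what reaction energy does each available level of theory give, and what is the shift of each barrier against the level of the geometry?

The starting ring has five members: C8, C1, O7, C2 and C6. C8 carries the chlorine atom, and C1 beside it carries the furan ring. O7 is the ring oxygen, bonded to C1 and to C2. C2 carries the exocyclic oxygen O9 and C6 carries the exocyclic oxygen O3, so two carbonyl carbons stand side by side in the ring, and C6 closes the ring to C8. The reaction as drawn is `Cl[C:8]1=[C:1](c2ccoc2)[O:7][C:2](=[O:9])[C:6]1=[O:3]>>[O+:9]#[C-:2].Cl[C:8]([C:1](c1ccoc1)=[O:7])=[C:6]=[O:3]`.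

Reading the two sides against each other, two bonds of the ring break: O7-C2 and C2-C6. C2 leaves with O9 as carbon monoxide, and the ring opens to a chain. O7-C1 rises to a double bond, C6-C8 rises to a double bond, C2-O9 rises to a triple bond, and C8-C1 drops to a single bond. The chlorine atom stays on C8 and the furan ring stays on C1.

The step drawn here, read from left to right, is a loss of carbon monoxide from a furan-2,3-dione to an alpha-oxoketene.

How high is the saddle point of this step, and where do the separated products lie? How far do those numbers differ from level to level? The saddle point and the minima on both sides were optimised at B3LYP-D3(BJ)/def2-SVP, and every other level here is a single point on those geometries. The level is B3LYP-D3(BJ)/def2-SVP in the gas phase and the energies are given in electronic energy, unless something else is named; a barrier is counted from the reactant at its lowest located minimum.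

For the optimised structures, the calculation finds a barrier of 35.5 kcal/mol in electronic energy above the reactant at its lowest located minimum at B3LYP-D3(BJ)/def2-SVP in the gas phase. The two sides of the step differ by a reaction energy in electronic energy between the separate, relaxed molecules of the two sides at B3LYP-D3(BJ)/def2-SVP in the gas phase that comes to 28.6 kcal/mol.

Next comes a change in the basis set alone. Here the saddle point has a barrier of 34.7 kcal/mol in electronic energy above the reactant at its lowest located minimum at B3LYP-D3(BJ)/6-31G(d)//B3LYP-D3(BJ)/def2-SVP in the gas phase. Across the step the calculation has a reaction energy in electronic energy between the separate, relaxed molecules of the two sides at B3LYP-D3(BJ)/6-31G(d)//B3LYP-D3(BJ)/def2-SVP in the gas phase that comes to 28.9 kcal/mol. Going from B3LYP-D3(BJ)/def2-SVP to B3LYP-D3(BJ)/6-31G(d)//B3LYP-D3(BJ)/def2-SVP, in electronic energy in the gas phase, moves the barrier, counted from the reactant at its lowest located minimum, by 0.9 kcal/mol, which counts as about the same.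

Then comes another functional on the original basis set. The saddle point now has a barrier of 42.7 kcal/mol in electronic energy above the reactant at its lowest located minimum at PBE0-D3(BJ)/def2-SVP//B3LYP-D3(BJ)/def2-SVP in the gas phase. The two sides of the step differ by a reaction energy in electronic energy between the separate, relaxed molecules of the two sides at PBE0-D3(BJ)/def2-SVP//B3LYP-D3(BJ)/def2-SVP in the gas phase that comes to 36.8 kcal/mol. Going from B3LYP-D3(BJ)/def2-SVP to PBE0-D3(BJ)/def2-SVP//B3LYP-D3(BJ)/def2-SVP, in electronic energy in the gas phase, raises the barrier, counted from the reactant at its lowest located minimum, by 7.2 kcal/mol.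

The remaining two levels share one basis set of their own. With the first of them, the step has a barrier of 36.7 kcal/mol in electronic energy above the reactant at its lowest located minimum at ωB97X-D/def2-TZVP//B3LYP-D3(BJ)/def2-SVP in the gas phase. Its two sides differ by a reaction energy in electronic energy between the separate, relaxed molecules of the two sides at ωB97X-D/def2-TZVP//B3LYP-D3(BJ)/def2-SVP in the gas phase that comes to 23.1 kcal/mol. Going from B3LYP-D3(BJ)/def2-SVP to ωB97X-D/def2-TZVP//B3LYP-D3(BJ)/def2-SVP, in electronic energy in the gas phase, raises the barrier, counted from the reactant at its lowest located minimum, by 1.2 kcal/mol.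

For the second of them, the calculation yields a barrier of 33.9 kcal/mol in electronic energy above the reactant at its lowest located minimum at ωB97M-V/def2-TZVP//B3LYP-D3(BJ)/def2-SVP in the gas phase. Between the two sides stands a reaction energy in electronic energy between the separate, relaxed molecules of the two sides at ωB97M-V/def2-TZVP//B3LYP-D3(BJ)/def2-SVP in the gas phase that comes to 20.7 kcal/mol. Going from B3LYP-D3(BJ)/def2-SVP to ωB97M-V/def2-TZVP//B3LYP-D3(BJ)/def2-SVP, in electronic energy in the gas phase, lowers the barrier, counted from the reactant at its lowest located minimum, by 1.7 kcal/mol.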